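`C[C@H]1C[C@H]2[O:6][CH2:4][C@@H:7]12`

Oxygen O6 and two hydrogens, H4 among them, sit on the methylene carbon C4, and its neighbour C7 is a ring-fusion carbon next to the methyl-bearing carbon: `C[C@H]1C[C@H]2[O:6][CH2:4][C@@H:7]12>>C[C@H]1C[C@@H]([O+:6]=[CH-:4])[CH2:7]1`. In this step a carbon-hydrogen bond forms, a carbon-carbon bond breaks, a carbon-hydrogen bond breaks and a carbon-oxygen single bond becomes a double bond; the steps of its class, steps that start from one molecule, taken from two public data sets and computed anew, all share this pattern of bonds between the same elements. For the class it counts which bonds change and which of them share an atom, nothing else in the molecule; no member has more than 10 non-hydrogen atoms.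

What is the reactant? It is a bicycle of two four-membered rings fused along one carbon-carbon bond, a carbocycle and an oxygen ring. The oxygen ring runs through O6, C4, C7 and the fusion carbon that bears O6. The carbocycle contains C7, that fusion carbon, a methylene and the carbon with the methyl group. C7 bears one hydrogen.

Which bonds change, and between which atoms? C4-H4 breaks and C7-H4 forms, and H4 ends on the carbon to which C4 was bonded. C4-C7 breaks in the same step, which opens the oxygen ring. O6-C4 rises to a double bond.

What is new in the product? It is a monocyclic cyclobutane in which C7 is a methylene bearing the former H4. O6 is now a substituent on the former fusion carbon, with a formal positive charge and a double bond to C4. C4 is the terminal atom, with one hydrogen and a formal negative charge.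

In this class one molecule passes through the saddle point; level, geometries and harmonic frequencies: B3LYP-D3(BJ)/def2-SVP, gas phase; both barriers count from the minimum at the reactant end of the path. The zero-point energy is the vibrational energy left at absolute zero; the saddle point's share less the starting point's is added to the electronic barrier. With zero-point energy the barrier of this step reads 81.2 kcal/mol, in electronic energy 85.4 kcal/mol: they differ by the correction, -4.2 kcal/mol. Over 199 counted steps of the class: a median correction of -4.3 kcal/mol, -5.3 kcal/mol to -3.2 kcal/mol for four in five; this step's correction lies inside that range. An estimate for a further step of the class: its electronic barrier with 4.3 kcal/mol taken off, give or take 1.1 kcal/mol; at least four counted steps in five bear that out. Here: 85.4 kcal/mol less 4.3 kcal/mol leaves 81.1 kcal/mol, against 81.2 kcal/mol computed: 0.1 kcal/mol apart, inside the margin.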